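What sits on the reacting atoms? The step as drawn is `Br[C:8]([CH:9]=[CH2:5])=[CH2:2].O=[N+]([O-])/[CH:4]=[CH:1]/C(F)(F)F>>O=[N+]([O-])[C@H:4]1[CH2:2][C:8](Br)=[CH:9][CH2:5][C@@H:1]1C(F)(F)F`. Partner A is `[CH2:5]=[CH:9][C:8](=[CH2:2])Br`, which bears C2, C5, C8 and C9, and partner B is `O=[N+]([O-])/[CH:4]=[CH:1]/C(F)(F)F`, which bears C1 and C4. The step drawn here, read from left to right, is a Diels-Alder reaction. The nitro group stands on C4 and the trifluoromethyl group on C1, so both doubly bonded carbons of partner B carry one group each. Bromine stands on C8, next to the methylene end C2; the other methylene end, C5, is attached to C9. Two bonds form, C5-C1 and C2-C4, and they close a six-membered ring. In the same step C5-C9, C8-C2 and C1-C4 each drop to a single bond, and C9-C8 rises to a double bond.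

How long are the new bonds at the saddle point? There the reacting atoms form a ring of six atoms, endo with the nitro group as reference, and the optimised structure has 2.26 Å for C5-C1 and 2.32 Å for C2-C4 at the transition state. The path ends with C5-C1 at 1.54 Å at the product end of the path and C2-C4 at 1.53 Å. A distance is one measure; what does bond order say about how far each has come? Charges are IAO charges and bond orders are Wiberg bond orders in the IAO basis, at B3LYP-D3(BJ)/def2-SVP. C5-C1 has made 33% of its change in bond order at the transition state, and C2-C4 has made 28% of its change in bond order. Where does that place the saddle point between the two ends? The saddle point is early. Does the path break into separate stages? Along the path the bonds change in one stage.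

Which partner gives electrons? The frontier orbitals are the place to look: the gap from the HOMO of partner B to the LUMO of partner A at B3LYP-D3(BJ)/def2-SVP, 7.4 eV, is larger than the gap from the HOMO of partner A to the LUMO of partner B at B3LYP-D3(BJ)/def2-SVP, 3.4 eV. Does charge actually move? Partner A has given up 0.17 e of charge at the transition state, and partner B has taken up 0.17 e of charge at the transition state.

What remains is the cost of the climb. Unless something else is named, an energy here is a free energy (harmonic, 1 atm) at ωB97M-V/def2-TZVP on geometries from B3LYP-D3(BJ)/def2-SVP in the gas phase and a barrier is counted from the separated molecules. The calculation gives a 28.9 kcal/mol barrier above the separated molecules, in free energy (harmonic, 1 atm) at ωB97M-V/def2-TZVP//B3LYP-D3(BJ)/def2-SVP in the gas phase. And where does the step end? It closes with a -34.9 kcal/mol reaction energy between the separate, relaxed molecules of the two sides, in free energy (harmonic, 1 atm) at ωB97M-V/def2-TZVP//B3LYP-D3(BJ)/def2-SVP in the gas phase.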